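`COC[N:3]=[N+:1]=[N-:9].C[C:5]#[C:6]Br`

As drawn, a methoxymethyl group sits on N3 of the azide, a methyl group on C5 of the alkyne and a bromine on C6: `COC[N:3]=[N+:1]=[N-:9].C[C:5]#[C:6]Br>>COC[n:3]1[n:1][n:9][c:5](C)[c:6]1Br`. As drawn, from left to right, this step is a 1,3-dipolar cycloaddition of an azide to an alkyne. On the left stand two separate neutral molecules. Methoxymethyl azide is an open chain in which N3, N1 and N9 are joined in a row, with a formal positive charge on the central N1 and a formal negative charge on the terminal N9, which carries no substituent. Its partner is a three-carbon alkyne with the triple bond between C5 and C6. On the right stands one molecule, a neutral ring of five atoms, three of them nitrogen and two of them carbon, with no formal charges drawn. Two bonds are new on the product side. N3-C6 forms between the substituted end of the azide chain and one alkyne carbon, and N9-C5 forms between the terminal nitrogen and the other alkyne carbon. No bond is drawn as gone. C6-C5, a triple bond on the left, is a ring bond on the right, as are N3-N1 and N1-N9, the two links of the azide chain. Reaction energies are differences between the separate, relaxed molecules of the two sides; the two levels differ in how the energy is computed, not in the structures: the geometries are those of B3LYP-D3(BJ)/def2-SVP; all energies are electronic energies in the gas phase. For this step the calculation gives a reaction energy of -68.2 kcal/mol at B3LYP/def2-SVP and of -75.6 kcal/mol at B3LYP-D3(BJ)/def2-SVP, a shift of -7.4 kcal/mol. Within the class, over 427 counted steps, the shift has its median at -6.7 kcal/mol; -8.2 kcal/mol to -5.3 kcal/mol holds eight of ten; this step is among those counted and lies inside that span. For a further step in this class, the class's rule gives that step's reaction energy at B3LYP-D3(BJ)/def2-SVP as the one at B3LYP/def2-SVP less 6.7 kcal/mol, usually to within 1.5 kcal/mol, as far as that span reaches from the median; what the margin covers is the shift's spread among the counted steps, not the error of either level. For this step the rule yields -68.2 kcal/mol less 6.7 kcal/mol, that is -74.9 kcal/mol; the calculation at B3LYP-D3(BJ)/def2-SVP has -75.6 kcal/mol; the difference, 0.7 kcal/mol, is inside the margin.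

How often such an estimate holds was counted on some computed cases of the class; for further cases it may hold less often.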